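The bonds that form and break belong to this step, drawn from a ketone and a ruthenium hydride to an alcohol and a ruthenium amide: `C[C:3](c1ccc2c(N)c(C(=O)Nc3ccccc3)sc2n1)=[O:6].[RuH:4]<-1<-2<-3<-4<-5<-6([N](CC[NH2:5]6)S(=O)(=O)C)<-[c]6([cH]5[c]1([cH]2[c]3(C)[cH]46)C)C>>C[C@H:3](c1ccc2c(N)c(C(=O)Nc3ccccc3)sc2n1)[OH:6].[Ru:4]<-1<-2<-3<-4<-56([N](CC[NH:5]6)S(C)(=O)=O)<-[cH]6[c]1(C)[cH]5[c]2(C)[cH]4[c]36C`. By the drawing, C3-H4 and O6-H5 form while Ru4-H4 and N5-H5 break. The step is the reduction of a carbonyl group by a ruthenium hydride and the amine bound beside it. Read off the drawing, at the outset Ru4 carries H4 as its hydride and holds N5, which bears H5 and one further hydrogen. N5 belongs to a five-membered chelate ring with Ru4, closed by a second nitrogen that is also bonded to the metal. The ligands of Ru4 at the start include mesitylene and a mesylated ethylenediamine. The partner is a ketone: C3 carries O6, a methyl group and a fused ring system of a pyridine and a thiophene, which bears an amino group and an anilide. At the finish C3 is a stereocentre, drawn as one configuration, and N5 remains on Ru4 with one hydrogen. Energies and coordinates rest on OrbMol v2, a neural network potential. The drawing leaves several matters open. Do the partners stay together or part at either end? How do the ketone and the metal fragment sit against each other? How far has each hydrogen travelled at the top? Do both hydrogens cross in a single passage? And what does the step cost in energy? At the start and at the end the two molecules make up a single complex. Bond lengths at the start and the end are left out, as too few were checked. In the arrangement computed, the aromatic ring on C3 faces the ring ligand of Ru4. The forming and breaking bonds come first in the shape of the top. At the top C3-H4 reads 1.34 Å, and Ru4-H4 is 1.82 Å at the top. O6-H5 measures 1.59 Å at the top, and N5-H5 is 1.06 Å at the top. Further bonds complete the picture: O6-C3 is 1.28 Å at the top, and Ru4-N5 is 2.12 Å at the top. The angle Ru4-H4-C3 measures 152° at the top, and the angle N5-H5-O6 measures 161° at the top. A stop on the way, at an ion pair in which only the hydride has moved, is not ruled out by this method, and it would mean a second saddle point. The energies come last. OrbMol v2 approximates ωB97M-V/def2-TZVPD, and a small network trained at that level on similar steps corrected its electronic energies. Zero-point energy is not part of the electronic energies, while a hydrogen moves in this step. The scale is gas-phase electronic energy, from the first minimum. The step carries a 15.0 kcal/mol barrier. Just one starting arrangement and conformer of the partners was followed. The end lies 2.4 kcal/mol above the start. The same profile gives 12.6 kcal/mol for the reverse step.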